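The drawing `C[Si](C)(C)C[C@@H:5]1[C:3](C)=[CH:1][C:9]1=O>>C[Si](C)(C)C/[CH:5]=[C:3](/C)[CH:1]=[C:9]=O` puts these groups on the reacting atoms: C5 carries one hydrogen and a trimethylsilylmethyl group and is a stereocentre; C3, its neighbour, carries a methyl group; C1 carries one hydrogen; C9 carries the carbonyl oxygen. The silicon stands one methylene carbon away from C5 and has three methyl groups of its own. The reactant is a ketone whose carbonyl carbon sits in a four-membered ring of carbon atoms, and that ring holds one carbon-carbon double bond. C9-C5, the single bond from the carbonyl carbon to the carbon with the silicon side chain, breaks, and the ring opens to a chain. The ring double bond C1-C3 drops to a single bond, C3-C5 rises to a double bond, and C9-C1 rises to a double bond. The product is a ketene: C9 now has double bonds to C1 and to its oxygen, and C5, no longer a stereocentre, carries the side chain on a new stereogenic double bond to C3.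

We have computed 31 reactions of this reaction's class ourselves and counted them into a card (the numbers of one class's reactions, counted together); as drawn, each of them is an electrocyclic ring opening of a cyclobutenone to a vinylketene; without exception they start from a cyclobutenone with one group or two groups at position 4 and a substituted alkyl group at position 3 or 4; of each the card counts the path that forms the new stereogenic double bond in the (Z) form. Electronic energies throughout, at ωB97M-V/def2-TZVP//B3LYP-D3(BJ)/def2-SVP in the gas phase; barriers are measured from the minimum at the reactant end of the path. The card's median barrier is 30.5 kcal/mol, and eight of ten of its barriers lie between 24.9 kcal/mol and 32.5 kcal/mol. The card checks itself: one member is left out and estimated by the median of the rest, and so each in turn; the mean miss is 3.1 kcal/mol, and for 45% of the members the estimate comes within two kcal/mol. Without this reaction in the count the card's median, its estimate, is 29.9 kcal/mol. The barrier that the calculation finds for this reaction is 31.8 kcal/mol. Of the card's barriers eight in ten fill a range, and this one lies inside it. By 1.9 kcal/mol the estimate is too low: a miss smaller than the card's mean error, 3.1 kcal/mol. At the saddle point, in eight of ten of the card's reactions C9-C5 measures between 2.09 Å and 2.18 Å; the card's estimate is 2.12 Å, the calculated length 2.11 Å.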